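A: Take `C=C[N:9]=[N+:2]=[N-:4].COC[C:8]1=[CH:3]CCC1>>C=C[N:9]1[N:2]=[N:4][C@@H:3]2CCC[C@:8]12COC`. What happens along the path from the left side to the right?

B: Start with the bonds that have to be made and broken. N9-C8 forms, and N4-C3 forms; these two new bonds are what joins the two molecules. Nothing is cut through completely in the drawing, but C8-C3 drops to a single bond and N9-N2 drops to a single bond.

Now read the left side slowly, one molecule at a time. One molecule, `C=C[N:9]=[N+:2]=[N-:4]`, holds a chain of three nitrogen atoms, running N9, N2, N4. N9 carries the vinyl group, N2 bears the formal positive charge, and N4 bears the formal negative charge. The other molecule, `COC[C:8]1=[CH:3]CCC1`, has a ring of five carbon atoms with a double bond in it. The two ends of that double bond are C8 and C3. C8 carries the methoxymethyl group, and C3 carries one hydrogen atom.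

On the right side stands `C=C[N:9]1[N:2]=[N:4][C@@H:3]2CCC[C@:8]12COC`. N9, N2, N4, C3 and C8 are now linked in one new ring, and that ring shares the bond C8-C3 with the ring of carbon atoms. N2 and N4 are joined by a double bond there. The vinyl group is still on N9, and the methoxymethyl group is still on C8.

As drawn, from left to right, this step is a 1,3-dipolar cycloaddition of an azide to an alkene.

So much can be read from the drawing alone; everything from here on comes from the calculation. Let us agree on the terms before any number appears. The setting, unless another is named: electronic energy, B3LYP-D3(BJ)/def2-SVP, the gas phase, with a barrier measured from the complex of the two partners. By bond order is meant the Wiberg bond order in the IAO basis.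

Watch N9-C8 and N4-C3 here: 26% of the way along the stretch of the path in which the bonds change, the electronic energy at B3LYP-D3(BJ)/def2-SVP in the gas phase lies 15.6 kcal/mol above the complex of the two partners; N9-C8 measures 2.35 Å (bond order 0.15), N4-C3 measures 2.31 Å (0.20).

Where does the transition state lie? The transition state is reached at 39% of the stretch of the path in which the bonds change.

How high does it stand? The calculation gives a barrier of 17.1 kcal/mol above the complex of the two partners, in electronic energy at B3LYP-D3(BJ)/def2-SVP in the gas phase. Right beside it stands a barrier of 22.3 kcal/mol above the complex of the two partners, in electronic energy at ωB97M-V/def2-TZVP//B3LYP-D3(BJ)/def2-SVP in the gas phase.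

How far have the forming bonds come at that point, counted in bond order? At the transition state the two forming bonds stand, on average, at 32% of their change in bond order; under 40% counts as early and over 60% as late, so it is early; the per cent of the stretch measures something else, the place on the way. The path runs in one stage.

Now look again at the atom pairs N9 with C8 and N4 with C3: 49% of the way along the stretch of the path in which the bonds change, the electronic energy at B3LYP-D3(BJ)/def2-SVP in the gas phase lies 16.2 kcal/mol above the complex of the two partners; N9-C8 measures 2.14 Å (bond order 0.36), N4-C3 measures 2.02 Å (0.48).

From the point at 49% of that stretch the energy has 40.6 kcal/mol yet to fall to the minimum at the product end of the path. The step has a reaction energy that comes to -24.4 kcal/mol between the minima at the two ends of the path, in electronic energy at B3LYP-D3(BJ)/def2-SVP in the gas phase.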